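Start with what is drawn: `c1coc([C:4]2=[CH:13][CH2:8][CH2:3][CH:11]=[CH:6]2)c1.[CH:2]#[CH:12]>>c1coc(-[c:4]2[cH:6][cH:11][cH:3][cH:8][cH:13]2)c1.[CH2:2]=[CH2:12]`. The furan ring sits on C4 of a six-membered carbon ring. That ring holds two double bonds, C4-C13 and C11-C6, and two neighbouring saturated carbons, C8 and C3. C13 stands between C4 and C8, while C6 and C11 stand between C4 and C3. C8 carries H8 and C3 carries H3, and these are the two hydrogens that move. The other partner is acetylene, with C2 and C12 joined by a triple bond and nothing but hydrogen on either end. H8 ends up on C2 and the former H3 on C12. Two carbon-hydrogen bonds break and two form, the six-membered ring ends as a benzene ring carrying the furan, and acetylene ends as ethylene.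

The step drawn here, read from left to right, is a transfer of two hydrogens from a cyclohexadiene to an alkyne, drawn as one step.

How high is the climb to the saddle point? When someone quotes the barrier, which number do they mean, and how far does it move with the kind of energy and with the method? Where does the step end up?

For the numbers, energies are given in electronic energy at ωB97M-V/def2-TZVP//B3LYP-D3(BJ)/def2-SVP in the gas phase and a barrier is counted from the separated molecules, unless something else is named. For this saddle point the calculation finds a barrier that comes to 33.7 kcal/mol in electronic energy above the separated molecules at ωB97M-V/def2-TZVP//B3LYP-D3(BJ)/def2-SVP in the gas phase.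

Zero-point energy is the vibrational energy that a molecule keeps even in its lowest state. With that term in, the climb stands at a barrier that comes to 31.0 kcal/mol in electronic energy with zero-point energy above the separated molecules at ωB97M-V/def2-TZVP//B3LYP-D3(BJ)/def2-SVP in the gas phase. Enthalpy comes next, with a barrier that comes to 30.1 kcal/mol in enthalpy above the separated molecules at ωB97M-V/def2-TZVP//B3LYP-D3(BJ)/def2-SVP in the gas phase. Then comes a barrier that comes to 40.8 kcal/mol in free energy (harmonic, 1 atm) above the separated molecules at ωB97M-V/def2-TZVP//B3LYP-D3(BJ)/def2-SVP in the gas phase. Handling the low modes differently gives a barrier that comes to 41.2 kcal/mol in free energy (low modes after Grimme, 1 atm) above the separated molecules at ωB97M-V/def2-TZVP//B3LYP-D3(BJ)/def2-SVP in the gas phase. Swap the standard state and the calculation arrives at a barrier that comes to 38.9 kcal/mol in free energy (harmonic, 1 M) above the separated molecules at ωB97M-V/def2-TZVP//B3LYP-D3(BJ)/def2-SVP in the gas phase. With the low modes handled differently again, the same swap brings a barrier that comes to 39.3 kcal/mol in free energy (low modes after Grimme, 1 M) above the separated molecules at ωB97M-V/def2-TZVP//B3LYP-D3(BJ)/def2-SVP in the gas phase.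

Now keep the geometries and change the method. With the saddle point and the minima on both sides kept as optimised at B3LYP-D3(BJ)/def2-SVP, the barrier in electronic energy above the separated molecules in the gas phase comes to 22.7 kcal/mol at B3LYP-D3(BJ)/def2-SVP, 31.3 kcal/mol at M06-2X/6-31G(d), 31.2 kcal/mol at ωB97X-D/6-311+G(d,p), 27.8 kcal/mol at ωB97X-D/def2-SVP and 33.7 kcal/mol at ωB97M-V/def2-TZVP. Three of those can also be told as a shift against the geometry's own method. Going from B3LYP-D3(BJ)/def2-SVP to M06-2X/6-31G(d)//B3LYP-D3(BJ)/def2-SVP, in electronic energy in the gas phase, raises the barrier, counted from the separated molecules, by 8.6 kcal/mol. In the same way, going from B3LYP-D3(BJ)/def2-SVP to ωB97X-D/6-311+G(d,p)//B3LYP-D3(BJ)/def2-SVP, in electronic energy in the gas phase, raises the barrier, counted from the separated molecules, by 8.5 kcal/mol. And then, going from B3LYP-D3(BJ)/def2-SVP to ωB97X-D/def2-SVP//B3LYP-D3(BJ)/def2-SVP, in electronic energy in the gas phase, raises the barrier, counted from the separated molecules, by 5.1 kcal/mol.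

The step ends on a reaction energy that comes to -50.5 kcal/mol in electronic energy between the minima at the two ends of the path at ωB97M-V/def2-TZVP//B3LYP-D3(BJ)/def2-SVP in the gas phase. The same two minima have a reaction energy that comes to -55.8 kcal/mol in electronic energy between the minima at the two ends of the path at B3LYP-D3(BJ)/def2-SVP in the gas phase.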